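Here is your molecule: `C(=O)(c1[nH]c2c(c1)cccc2)N1CCN(CC1)c1[c:7]([N:6]([CH2:3]C)[C:5](=[O:4])[CH3:2])[cH:1]ccn1`. Start at the indole end, where the ring nitrogen carries its hydrogen. The carbon beside that nitrogen holds a carbonyl group, and this carbonyl caps a piperazine. The far nitrogen of the piperazine sits on a pyridine carbon, which stands between the pyridine nitrogen and C7. On the other side of C7 lies C1, and C7 itself holds N6. Now you have arrived. N6 carries three groups: the pyridine through C7, an ethyl through C3, and an acetyl through C5, whose oxygen is O4 and whose methyl is C2. The source of both energies and geometries is OrbMol v2 (a neural network potential). Put your eye on C5-N6. The step is a rotation about the bond from carbon to nitrogen in an N-aryl amide. What does the drawing leave open? Which group sits beside O4 at each end? Does the bond stretch as it turns? Does N6 stay flat? How far does the pyridine stand out of the amide plane? Take the ends first. The side of O4 is held by C3 in the starting form and by C7 in the final form. The torsion angle O4-C5-N6-C3 is about -10° in the starting form, 78° at the top of the barrier and about 170° in the final form. The torsion angle O4-C5-N6-C7 runs from about 180° in the starting form to -52° at the top of the barrier and to about 5° in the final form. At the top of the barrier C3 and C7 straddle the carbonyl plane and lean toward O4. In the starting form C5-N6 is 1.38 Å, at the top of the barrier 1.45 Å, in the final form 1.38 Å. The sum of the three bond angles at N6 moves from 359° through about 340° at the top of the barrier to 359°. The twist about N6-C7 (zero when flat) moves from about 55° through about 60° at the top of the barrier to about 55°. C5-C2 is 1.51 Å in the starting form, 1.50 Å at the top of the barrier and 1.51 Å in the final form. And what does the whole turn cost you? Barriers count from the starting form, as gas-phase electronic energy, where nothing else is named. The computation finds a 16.6 kcal/mol barrier in electronic energy and a barrier of 16.0 kcal/mol in free energy (298 K, one atmosphere, low modes after Grimme). The barrier is that of one starting conformer. Counted from the start, the final form is 4.6 kcal/mol higher in electronic energy. OrbMol v2 imitates ωB97M-V with def2-TZVPD. In free energy at 298 K the end lies at 4.7 kcal/mol against the start. Your last entry is 12.0 kcal/mol in electronic energy for the reverse step. Only one of the two ways over the top was followed.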